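`C[S@:2](=[O:1])[CH2:3]/[CH:4]=[CH:6]/C1CC1>>C[S:2][O:1][C@@H:6](C1CC1)[CH:4]=[CH2:3]`

`CC(C)/[CH:6]=[CH:4]/[CH2:3][S@:2](C)=[O:1]>>CC(C)[C@@H:6]([CH:4]=[CH2:3])[O:1][S:2]C`

One class holds both reactions shown: taken from left to right as drawn, either one is a [2,3]-sigmatropic rearrangement of an allylic sulfoxide or selenoxide (the Mislow-Evans type).

The single change between the two structures is the group on C6: a cyclopropyl group in the cyclopropyl member, an isopropyl group in the isopropyl member. On the left-hand side of each reaction stands an allylic sulfoxide: S2, bearing O1, is bonded to C3, and C4 and C6 are the alkene carbons. On the right-hand side stands an isomer in which O1 bridges S2 and C6, and C3 and C4 are the alkene carbons. The right-hand side has the C6-O1 bond, which the left-hand side lacks, and the C3-S2 bond is gone. C4-C3 rises to a double bond, C6-C4 drops to a single bond, and S2-O1 drops to a single bond. The varied group sits directly on C6 on both sides, and C6 is an atom whose bonds change.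

The reaction energies compared are electronic ones, for the gas phase; two reaction energies within 1.0 kcal/mol of each other are too close to call; otherwise the more negative one is named as the lower; reactants and products keep the structures optimised at B3LYP-D3(BJ)/def2-SVP, at whichever level their energy is computed; one definition serves both members: right-hand side less left-hand side, taken between the reactant and the product, each at its lowest located minimum.

The reaction energies at M06-2X/def2-TZVP are 1.0 kcal/mol (the cyclopropyl member) and -1.3 kcal/mol (the isopropyl member); the difference comes to 2.3 kcal/mol, and the lower value belongs to the isopropyl member.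

At ωB97M-V/def2-TZVP, 2.1 kcal/mol is computed as the reaction energy of the cyclopropyl member, 0.2 kcal/mol as that of the isopropyl member: the isopropyl member is lower in reaction energy by 1.9 kcal/mol.

On paper, the isopropyl member's reaction forwards and the cyclopropyl member's backwards add up to an exchange, whose energy is the isopropyl member's reaction energy less the cyclopropyl member's.

Between M06-2X/def2-TZVP and ωB97M-V/def2-TZVP the shifts in reaction energy are +1.1 kcal/mol for the cyclopropyl member, +1.5 kcal/mol for the isopropyl member; the difference reads -2.3 kcal/mol at M06-2X/def2-TZVP and -1.9 kcal/mol at ωB97M-V/def2-TZVP and so changes by 0.4 kcal/mol.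

In this class, where 155 pairs of 130 reactions are counted, a pair's difference changes by a median of 0.3 kcal/mol, against 1.7 kcal/mol for a reaction energy alone, both as sizes; in eight pairs out of ten the change is 0.5 kcal/mol or less; a lower member is named at M06-2X/def2-TZVP in 96 pairs; at ωB97M-V/def2-TZVP that member stays lower in 83, gives way in none, and the call is too close in 13; this pair is one of the pairs counted for the class.

If a further pair from the class is to be judged, no correction is applied: the difference at M06-2X/def2-TZVP is taken over at ωB97M-V/def2-TZVP, and eight times out of ten that misses by 0.5 kcal/mol or less; of the 96 ranked pairs the ranking survives in 83; single reaction energies are shifted at least twice as much, 1.7 kcal/mol against 0.3 kcal/mol in the median; the accuracy of either level is not what these counts test.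

Held against that rule, this pair's difference changes by 0.4 kcal/mol, within the rule's 0.5 kcal/mol; the isopropyl member stays the lower member, at M06-2X/def2-TZVP and at ωB97M-V/def2-TZVP.

How often such an estimate holds was counted on some computed cases of the class; for further cases it may hold less often.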